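On seeing the structures, the forecaster reasoned that one molecule carried both a diene and an alkene partner, linked by a short tether. The step under discussion, with labels on the reacting atoms, is `OC[C:4](/[CH:9]=[CH:3]/COC[CH:8]=[CH2:7])=[CH2:6]>>OC[C:4]1=[CH:9][C@@H:3]2COC[C@H:8]2[CH2:7][CH2:6]1`. The step drawn here, read from left to right, is an intramolecular Diels-Alder reaction.

The structures can be read as follows. The diene runs from C6 through C4 and C9 to C3, and a hydroxymethyl group stands on its internal carbon C4. The alkene is the terminal unit C8-C7. The link between the partners leaves C3 as a methylene group, passes through the ether oxygen, and reaches C8 by a second methylene group. Two bonds form, C3-C8 and C6-C7. In the same step C9-C4 rises to a double bond, while C3-C9, C4-C6 and C8-C7 each drop to a single bond. The reactant holds no ring. The product, `OCC1=C[C@@H]2COC[C@H]2CC1`, has a five-membered ring containing the ether oxygen, fused to a six-membered carbocycle. The transition state examined in this review of the case is the trans one.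

The forecaster judged that neither partner was electronically activated. It reasoned that no strong donor-acceptor pairing would lower the barrier. The forecaster argued that the tether would hold the partners together, but that so short a link would have to stretch across the growing ring in the trans arrangement, at a cost in energy. The forecaster inferred a figure for the barrier from these two points.

The same structures also led to an expectation about the lengths of the forming bonds, which should differ. The forecaster reasoned that the tether would pull C3-C8 in closest, and that C6-C7, between two unencumbered terminal carbons, would lag behind. The forecaster concluded that the new bonds would be partly developed at the saddle point and that the transition state would be central.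

The account now turns to the calculation, and it covers this one path alone. Here the level is ωB97M-V/def2-TZVP//B3LYP-D3(BJ)/def2-SVP in the gas phase, energies are told in electronic energy and a barrier is measured from the minimum at the reactant end of the path, save where something else is named. The calculation gives a barrier of 25.6 kcal/mol above the minimum at the reactant end of the path, in electronic energy at ωB97M-V/def2-TZVP//B3LYP-D3(BJ)/def2-SVP in the gas phase. The blind forecast of 29.0 kcal/mol for the barrier in electronic energy above the minimum at the reactant end of the path at ωB97M-V/def2-TZVP//B3LYP-D3(BJ)/def2-SVP in the gas phase was 3.4 kcal/mol too high. For the whole step, the computed figure is a reaction energy that comes to -39.7 kcal/mol between the minima at the two ends of the path, in electronic energy at ωB97M-V/def2-TZVP//B3LYP-D3(BJ)/def2-SVP in the gas phase.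

The geometry of the saddle point comes next, beginning with the bond that closes the five-membered ring. The optimised structure has a C3-C8 distance of 2.21 Å at the transition state. The forecast of 2.22 Å for C3-C8 was 0.01 Å too long, which counts as a hit. For the other new bond, the same structure has a C6-C7 distance of 2.30 Å. The forecast of 2.45 Å for C6-C7 was 0.15 Å too long, which counts as a hit. Set side by side, C3-C8 at the transition state, 2.21 Å, is shorter than C6-C7, 2.30 Å. The product has a C3-C8 distance of 1.53 Å at the product end of the path and a C6-C7 distance of 1.54 Å.

Distances alone leave open how much bonding exists at the saddle point, and electronic measures address that question. By bond order is meant the Wiberg bond order in the IAO basis, by charge the IAO charge, at B3LYP-D3(BJ)/def2-SVP. The forming bonds carry a bond order of 0.32 for C3-C8 at the transition state and a bond order of 0.35 for C6-C7. Within the diene, the computed structure has a bond order of 1.33 for C9-C4, a bond order of 1.50 for C3-C9 and a bond order of 1.51 for C4-C6. The alkene unit has a bond order of 1.54 for C8-C7.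

The charges on the reacting ends can be read in pairs. The diene terminus C6 has a charge of -0.30 e on C6 at the reactant end of the path and a charge of -0.26 e on C6 at the transition state. At its other terminus the pair is a charge of -0.14 e on C3 at the reactant end of the path and a charge of -0.12 e on C3 at the transition state. The alkene carbon C8 has a charge of -0.14 e on C8 at the reactant end of the path and a charge of -0.14 e on C8 at the transition state. Its neighbour has a charge of -0.29 e on C7 at the reactant end of the path and a charge of -0.29 e on C7 at the transition state.

The remaining question is how far the reaction has come at the saddle point. The path has a single stage, and along the path C6-C7 and C3-C8 change together. The computed structure has a synchronicity of 0.98 at the transition state. At the transition state, C6-C7 and C3-C8 are about equally far along. C3-C8 has made 33% of its change in bond order at the transition state, and C6-C7 has made 35% of its change in bond order. On average the two forming bonds stand at 34% of their change in bond order. The blind forecast that the transition state would be central does not hold: this is an early transition state.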